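`C[C:1]#[CH:9].COC(=O)c1ccc([S:6][OH:5])cc1`

Two bonds have to be made, C1-H5 and C9-S6, and one has to be broken, O5-H5, in the reaction `C[C:1]#[CH:9].COC(=O)c1ccc([S:6][OH:5])cc1>>COC(=O)c1ccc([S@@:6](/[CH:9]=[CH:1]/C)=[O:5])cc1`. The step drawn here, read from left to right, is a syn addition of a sulfenic acid to an alkyne over five centres, giving the vinyl sulfoxide. The left side holds two molecules. The alkyne `[CH:9]#[C:1]C` is propyne: C1 and C9 are joined by a triple bond, C1 carries a methyl group, and C9, the terminal carbon, carries one hydrogen. The sulfenic acid `COC(=O)c1ccc([S:6][OH:5])cc1` is built on a benzene ring with two substituents para to each other. One is a methyl ester group, joined to the ring through its carbonyl carbon; the other is the sulfur atom S6. S6 is bonded to the ring and to O5, and O5 bears H5. The right side holds one molecule, the vinyl sulfoxide `C/[CH:1]=[CH:9]/[S@@:6](=[O:5])c1ccc(C(=O)OC)cc1`. H5 passes from O5 to C1, where it forms the new bond C1-H5, and C9-S6 is the new bond between the alkyne carbon and sulfur. In the product, C1 bears the methyl group, the former H5 and a double bond to C9, while C9 bears S6, its own hydrogen and that double bond. O5 has no hydrogen on the product side, and its link to sulfur, drawn single in the acid, is drawn double in the sulfoxide. S6 bears the ring, O5 and C9, and it is drawn as a stereocentre of defined configuration. Across C1-C9, the drawing places S6 and H5 cis to each other and S6 and the methyl group trans. One set of geometries, optimised at B3LYP-D3(BJ)/def2-SVP, serves both levels; electronic energies in the gas phase are used throughout; reaction energies are differences between the separate, relaxed molecules of the two sides. The reaction energy of this step is -23.7 kcal/mol at M06-2X/def2-TZVP, -27.2 kcal/mol at ωB97M-V/def2-TZVP: the reaction energy shifts by -3.5 kcal/mol. For this class (289 counted steps), the median shift is -2.9 kcal/mol and eight of ten fall between -3.4 kcal/mol and -2.6 kcal/mol; this step, one of those counted, lies under that span. For a further step of this class, take 2.9 kcal/mol off the value at M06-2X/def2-TZVP, and the result estimates that step's reaction energy at ωB97M-V/def2-TZVP; 0.5 kcal/mol is the margin, that span's farthest reach from its median; what the margin covers is the shift's spread among the counted steps, not the error of either level. Worked on this step, -23.7 kcal/mol less 2.9 kcal/mol makes -26.6 kcal/mol; the value computed at ωB97M-V/def2-TZVP is -27.2 kcal/mol; the two values lie 0.6 kcal/mol apart, outside the margin.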